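Question: for the addition of the carbonyl group of `CC(=O)O` across the double bond of `C=CC`, giving `CC1CC(C)(O)O1`, how high is the barrier, how long are the forming bonds at the transition state, and where on the path does that transition state lie?

The forecaster could see the drawn structures, the atom labels and the bonds that change. It could see no energy, no length, no bond order and no charge from the calculation. The labelled reaction is `C[C:2](O)=[O:4].C[CH:1]=[CH2:5]>>C[C:2]1(O)[O:4][CH:1](C)[CH2:5]1`. To name the molecules, partner A is `[CH2:5]=[CH:1]C`, which bears C1 and C5, and partner B is `C[C:2](=[O:4])O`, which bears C2 and O4. Read off the drawings, C2-C5 forms and O4-C1 forms, so the product holds a ring of four atoms. In that ring C2 still carries its methyl group and its hydroxyl group, and C1 carries the methyl group of the alkene. The double bond C1-C5 drops to a single bond. The carbonyl bond C2-O4 drops to a single bond as well. The reacting atoms C2, O4, C1 and C5 make up a ring of four atoms at the transition state.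

The forecaster reasoned that a thermal union of two double bonds in a four-centre array should have no easy route in the ground state. It reasoned that the orbitals needed for both new bonds would be out of phase, so that the two bonds could not close evenly. The forecaster pictured C2 as the electrophilic end of the carbonyl group, which should bond to the terminal carbon C5. Positive character was expected to be left on C1, where the methyl group could support it. The forecaster thought that O4 would reach toward C1 only as the carbonyl group polarises. It therefore expected C2-C5 to be the shorter contact at the saddle point and O4-C1 the longer one. The forecaster judged that the hydroxyl group and the methyl groups would do little for the barrier, and it expected a very high value. The forecaster argued that two pi bonds would be traded for two sigma bonds in a small ring, so that the overall energy change should be small. It concluded that the transition state should sit midway along the path.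

Now the geometry of the optimised saddle point, beginning with the carbon-carbon contact. It has C2-C5 measuring 2.00 Å at the transition state. On this length, the forecast of 2.02 Å for C2-C5 is 0.02 Å longer than the calculated value and counts as a hit. The carbon-oxygen contact of the same structure appears as O4-C1 measuring 1.98 Å. The forecast of 2.35 Å for O4-C1 is 0.37 Å longer than the calculated value. For reference, the finished ring has C2-C5 measuring 1.55 Å at the product end of the path and O4-C1 measuring 1.45 Å.

The question of height needs a convention: energies are given in electronic energy at ωB97M-V/def2-TZVP//B3LYP-D3(BJ)/def2-SVP in the gas phase, unless something else is named, and a barrier is counted from the complex of the two partners. The value that answers the question is a barrier of 61.4 kcal/mol in electronic energy above the complex of the two partners at ωB97M-V/def2-TZVP//B3LYP-D3(BJ)/def2-SVP in the gas phase. As to the height, the blind forecast of 52.0 kcal/mol for the barrier in electronic energy above the complex of the two partners at ωB97M-V/def2-TZVP//B3LYP-D3(BJ)/def2-SVP in the gas phase lies 9.4 kcal/mol under the calculated value. Across the whole step the calculation finds a reaction energy of 7.9 kcal/mol in electronic energy between the minima at the two ends of the path at ωB97M-V/def2-TZVP//B3LYP-D3(BJ)/def2-SVP in the gas phase.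

What remains is the place of the saddle point on the path, which is read from bond orders. For these quantities, the charges are IAO charges and the bond orders are of Wiberg's kind, in the IAO basis, at B3LYP-D3(BJ)/def2-SVP. The forming bonds show C2-C5 with a bond order of 0.43 at the transition state and O4-C1 with a bond order of 0.32. The two former double bonds stand as C1-C5 with a bond order of 1.26 and C2-O4 with a bond order of 1.20. Expressed as progress, C2-C5 has made 45% of its change in bond order, and O4-C1 has made 34% of its change in bond order. Over both bonds, the two forming bonds have made 39% of their change in bond order on average. Concerning the course of the path, the path has a single stage. Position on the path: the blind forecast that the transition state would be central does not hold: the saddle point is early.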